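Question: how does `[NH2:5][NH:8][CH:7](N)O` release molecular hydrogen in a single elementary step, and where along the path do the bonds change?

Three bonds carry the drawn change. H5-H7 forms. C7-H7 breaks. N5-H5 breaks. The labelled reactant is `N[CH:7](O)[NH:8][NH2:5]`. In it C7 bears an amino group, a hydroxyl group, the hydrogen H7 and the nitrogen N8. N8 is bonded to the terminal nitrogen N5, and H5 is one of the hydrogens on N5. The two departing hydrogens therefore sit on atoms separated by N8, and they leave as `[H][H]`. What remains is `[H]/[N:5]=[NH+:8]\[C-:7](N)O`, drawn with a double bond between N5 and N8, a positive formal charge on N8 and a negative formal charge on C7.

The drawing leaves several things open. Does the path have one stage or several? Where in the stretch of bond changes does the transition state lie? How far has each of the three bonds come there? How high is the barrier?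

Two conventions are needed to follow the path. For the bonds, bond orders are Wiberg bond orders in the IAO basis. For the energies, energies are given in electronic energy at B3LYP-D3(BJ)/def2-SVP in the gas phase, unless something else is named, and a barrier is counted from the minimum at the reactant end of the path.

On the shape of the path the calculation is plain: the path runs in one stage.

The place to begin is the reactant end, with an eye on the distance between the two hydrogens and on the two bonds that still hold them. There, 3% into the stretch of the path in which the bonds change, the electronic energy at B3LYP-D3(BJ)/def2-SVP in the gas phase stands at 17.4 kcal/mol above the minimum at the reactant end of the path; H5-H7 is 1.64 Å long (bond order 0.04), C7-H7 is 1.29 Å long (0.81), N5-H5 is 1.06 Å long (0.88).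

The next thing to look at is where each bond passes its midpoint. For the bond at carbon, C7-H7 is half changed at 34% of the stretch of the path in which the bonds change. For the bond at nitrogen, N5-H5 is half changed at 41% of that stretch, and for the new bond between the hydrogens, H5-H7 is half changed at 41% of that stretch.

Now the top of the path. According to the calculation, the transition state lies at 50% of that stretch. The same three distances and bond orders are the quantities to read at that place: 50% into the stretch of the path in which the bonds change, the electronic energy at B3LYP-D3(BJ)/def2-SVP in the gas phase stands at 58.1 kcal/mol above the minimum at the reactant end of the path; H5-H7 is 0.93 Å long (bond order 0.60), C7-H7 is 1.82 Å long (0.25), N5-H5 is 1.52 Å long (0.36). As for the hydrogen H5, which passes from nitrogen to its new partner, N5-H5 and H5-H7 are about equally far along at the transition state. Seen over all the bond changes, judged by how far the bond changes have come, the transition state is late.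

What remains is the height of the barrier. The path itself yields a 58.1 kcal/mol barrier in electronic energy above the minimum at the reactant end of the path at B3LYP-D3(BJ)/def2-SVP in the gas phase. A single-point energy on the same geometries comes out as a 67.6 kcal/mol barrier in electronic energy above the minimum at the reactant end of the path at ωB97M-V/def2-TZVP//B3LYP-D3(BJ)/def2-SVP in the gas phase.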